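The question is how high the barrier of this step stands and which number that word names.

In `CS(=O)(=O)n1[cH:2][cH:5][cH:7][cH:3]1` the methylsulfonyl group sits on the ring nitrogen, and C2 and C3 are the two ring carbons bonded to that nitrogen. In `C1COC([CH:9]=[O:6])O1` the aldehyde carbon C9 carries a five-membered ring with two oxygens, and O6 is the carbonyl oxygen on C9. The reaction as drawn is `CS(=O)(=O)n1[cH:2][cH:5][cH:7][cH:3]1.C1COC([CH:9]=[O:6])O1>>CS(=O)(=O)N1[C@H:2]2[CH:5]=[CH:7][C@@H:3]1[O:6][C@H:9]2C1OCCO1`. Two bonds form, C2-C9 and C3-O6. C9-O6 drops to a single bond, C2-C5 and C7-C3 drop to single bonds, and C5-C7 rises to a double bond. The step drawn here, read from left to right, is a hetero-Diels-Alder reaction of a diene with a heterodienophile. The path is exo, and at its transition state the reacting atoms form a ring of six atoms.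

The forecaster reasoned that breaking up the aromatic ring would be costly. It thought that the sulfonyl group would ease that cost in part. The forecaster judged the carbonyl pi bond to be strong and the two molecules a poor match, so the transition state should gain little from donor-acceptor overlap. Both features should make the step demanding. The forecaster expected two sigma bonds to replace two pi bonds. It reasoned that one lost pi system would be aromatic and the other a strong carbonyl bond. The net change should still be downhill.

For the numbers, energies are given in electronic energy at ωB97M-V/def2-TZVP//B3LYP-D3(BJ)/def2-SVP in the gas phase and a barrier is counted from the separated molecules, unless something else is named. The calculation finds a barrier that comes to 23.5 kcal/mol in electronic energy above the separated molecules at ωB97M-V/def2-TZVP//B3LYP-D3(BJ)/def2-SVP in the gas phase. The blind forecast of 27.0 kcal/mol for the barrier in electronic energy above the separated molecules at ωB97M-V/def2-TZVP//B3LYP-D3(BJ)/def2-SVP in the gas phase proved 3.5 kcal/mol too high.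

Zero-point energy is the vibrational energy that a molecule keeps even in its lowest quantum state. With that term in place, the step shows a barrier that comes to 26.0 kcal/mol in electronic energy with zero-point energy above the separated molecules at ωB97M-V/def2-TZVP//B3LYP-D3(BJ)/def2-SVP in the gas phase. Enthalpy comes next, with a barrier that comes to 24.8 kcal/mol in enthalpy above the separated molecules at ωB97M-V/def2-TZVP//B3LYP-D3(BJ)/def2-SVP in the gas phase. The move to free energy brings a barrier that comes to 41.3 kcal/mol in free energy (harmonic, 1 atm) above the separated molecules at ωB97M-V/def2-TZVP//B3LYP-D3(BJ)/def2-SVP in the gas phase. The treatment of the low modes then gives a barrier that comes to 41.2 kcal/mol in free energy (low modes after Grimme, 1 atm) above the separated molecules at ωB97M-V/def2-TZVP//B3LYP-D3(BJ)/def2-SVP in the gas phase. The other standard state brings a barrier that comes to 39.4 kcal/mol in free energy (harmonic, 1 M) above the separated molecules at ωB97M-V/def2-TZVP//B3LYP-D3(BJ)/def2-SVP in the gas phase and a barrier that comes to 39.3 kcal/mol in free energy (low modes after Grimme, 1 M) above the separated molecules at ωB97M-V/def2-TZVP//B3LYP-D3(BJ)/def2-SVP in the gas phase.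

Now the level of theory. One set of structures, the saddle point and the minima on both sides as optimised at B3LYP-D3(BJ)/def2-SVP, gives a barrier in electronic energy above the separated molecules in the gas phase of 18.9 kcal/mol at B3LYP-D3(BJ)/def2-SVP, 18.4 kcal/mol at B3LYP-D3(BJ)/6-31G(d), 15.6 kcal/mol at PBE0-D3(BJ)/def2-SVP and 23.5 kcal/mol at ωB97M-V/def2-TZVP. Two of these levels can be held against the level of the geometries. In one case, set against B3LYP-D3(BJ)/def2-SVP, B3LYP-D3(BJ)/6-31G(d)//B3LYP-D3(BJ)/def2-SVP moves the barrier, counted from the separated molecules, by 0.5 kcal/mol: the two values count as about the same; both barriers are in electronic energy in the gas phase. In the other, set against B3LYP-D3(BJ)/def2-SVP, PBE0-D3(BJ)/def2-SVP//B3LYP-D3(BJ)/def2-SVP lowers the barrier, counted from the separated molecules, by 3.3 kcal/mol; both barriers are in electronic energy in the gas phase.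

Continuum solvent enters last. Toluene comes first: going from the gas phase to a conductor-like polarizable continuum model of toluene at B3LYP-D3(BJ)/def2-SVP, in electronic energy, raises the barrier, counted from the separated molecules, by 1.8 kcal/mol. With the other toluene model, going from the gas phase to the SMD (solvation model based on density) continuum model of toluene at B3LYP-D3(BJ)/def2-SVP, in electronic energy, raises the barrier, counted from the separated molecules, by 2.8 kcal/mol. Acetonitrile comes next: going from the gas phase to a conductor-like polarizable continuum model of acetonitrile at B3LYP-D3(BJ)/def2-SVP, in electronic energy, raises the barrier, counted from the separated molecules, by 3.4 kcal/mol. With the other acetonitrile model, going from the gas phase to the SMD (solvation model based on density) continuum model of acetonitrile at B3LYP-D3(BJ)/def2-SVP, in electronic energy, raises the barrier, counted from the separated molecules, by 3.9 kcal/mol.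

Where does the step lead? The step has a 3.1 kcal/mol reaction energy in electronic energy between the separate, relaxed molecules of the two sides at ωB97M-V/def2-TZVP//B3LYP-D3(BJ)/def2-SVP in the gas phase. The blind forecast of -6.0 kcal/mol for the reaction energy in electronic energy between the separate, relaxed molecules of the two sides at ωB97M-V/def2-TZVP//B3LYP-D3(BJ)/def2-SVP in the gas phase proved 9.1 kcal/mol too low. The path has a 14.8 kcal/mol reaction energy in electronic energy between the minima at the two ends of the path at ωB97M-V/def2-TZVP//B3LYP-D3(BJ)/def2-SVP in the gas phase. The path also has a 22.0 kcal/mol reaction energy in electronic energy between the minima at the two ends of the path at B3LYP-D3(BJ)/def2-SVP in the gas phase.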